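Let us start with what the drawing tells us. The reactant `O=[C:6]1[NH:9]N[C:4](=O)[CH2:5]1` is a five-membered ring: two carbonyl carbons, C4 and C6, sit on either side of the methylene carbon C5, and each carbonyl carbon also carries a ring nitrogen. The two nitrogens are bonded to one another, and each bears a hydrogen. N9 is the nitrogen attached to C6.

Now we look at the products, `O=[C:6]=[CH2:5]` and `O=[C:4]1N[NH:9]1`. To get there, C5-C4 breaks and N9-C6 breaks, which frees C5 and C6 with the oxygen on C6 as one fragment. N9-C4 forms, so a three-membered ring closes from C4 and the two nitrogens, with the carbonyl oxygen still on C4. C5-C6 rises to a double bond. At the saddle point the reacting atoms C4, C5, C6 and N9 form a ring of four atoms.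

What do we want to know? How high is the climb to that saddle point, and how does the number depend on the level that is asked? And where does the product pair lie against the reactant?

Before any energy goes on the board we fix the convention: the level is B3LYP-D3(BJ)/def2-SVP in the gas phase and the energies are given in electronic energy, unless something else is named; a barrier is counted from the minimum at the reactant end of the path.

For the saddle point itself, keeping the structures of the saddle point and of the minima on both sides as B3LYP-D3(BJ)/def2-SVP gave them, the barrier in electronic energy above the minimum at the reactant end of the path in the gas phase is 96.7 kcal/mol at B3LYP-D3(BJ)/def2-SVP, 97.0 kcal/mol at M06-2X/def2-TZVP and 98.9 kcal/mol at ωB97M-V/def2-TZVP.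

We take the shifts one level at a time, and for the next name on the board, going from B3LYP-D3(BJ)/def2-SVP to M06-2X/def2-TZVP//B3LYP-D3(BJ)/def2-SVP, in electronic energy in the gas phase, moves the barrier, counted from the minimum at the reactant end of the path, by 0.2 kcal/mol, which counts as about the same.

For the remaining level, going from B3LYP-D3(BJ)/def2-SVP to ωB97M-V/def2-TZVP//B3LYP-D3(BJ)/def2-SVP, in electronic energy in the gas phase, raises the barrier, counted from the minimum at the reactant end of the path, by 2.2 kcal/mol.

That leaves the product side. With the geometry's own level we obtain a reaction energy in electronic energy between the minima at the two ends of the path at B3LYP-D3(BJ)/def2-SVP in the gas phase that comes to 71.3 kcal/mol.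

The single points on the same structures yield a reaction energy in electronic energy between the minima at the two ends of the path at M06-2X/def2-TZVP//B3LYP-D3(BJ)/def2-SVP in the gas phase that comes to 65.2 kcal/mol.

For the remaining entry we write down a reaction energy in electronic energy between the minima at the two ends of the path at ωB97M-V/def2-TZVP//B3LYP-D3(BJ)/def2-SVP in the gas phase that comes to 67.2 kcal/mol.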